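A: Start with `COC(=O)O[C:9]1=[C:7](C(F)(F)F)[C@H:2]2CC[C@@H:8]1[C:5]2=[O:4]>>COC(=O)O[C:9]1=[CH:8]CC[CH:2]=[C:7]1C(F)(F)F.[C-:5]#[O+:4]`. The ketone carbon C5 bridges C2 and C8 and carries O4. C2 stands next to C7, which bears the trifluoromethyl group. C8 stands next to C9, which bears the oxygen of the methyl carbonate. C7 and C9 share the ring double bond, and C2 and C8 are also linked through two methylene groups.

B: And what changes?

A: C2-C5 breaks and C8-C5 breaks, and C5 leaves with O4 as carbon monoxide. C2-C7 rises to a double bond, C9-C8 rises to a double bond, C5-O4 rises to a triple bond, and C7-C9 drops to a single bond. The ring in `COC(=O)OC1=CCCC=C1C(F)(F)F` has six members. The step drawn here, read from left to right, is a cheletropic loss of carbon monoxide from a cyclic ketone to a diene.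

B: How high is the barrier to this? Does the height stay put when the energy is counted another way, or when the level changes?

A: For what follows, energies are given in electronic energy at ωB97M-V/def2-TZVP//B3LYP-D3(BJ)/def2-SVP in the gas phase and a barrier is counted from the reactant at its lowest located minimum, unless something else is named. The calculation finds a barrier of 39.3 kcal/mol above the reactant at its lowest located minimum, in electronic energy at ωB97M-V/def2-TZVP//B3LYP-D3(BJ)/def2-SVP in the gas phase.

B: Add the zero-point energy. What then?

A: The step has a barrier of 36.7 kcal/mol above the reactant at its lowest located minimum, in electronic energy with zero-point energy at ωB97M-V/def2-TZVP//B3LYP-D3(BJ)/def2-SVP in the gas phase.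

B: And enthalpy?

A: There the saddle point stands at a barrier of 37.1 kcal/mol above the reactant at its lowest located minimum, in enthalpy at ωB97M-V/def2-TZVP//B3LYP-D3(BJ)/def2-SVP in the gas phase.

B: And the next term?

A: The harmonic treatment gives a barrier of 36.5 kcal/mol above the reactant at its lowest located minimum, in free energy (harmonic, 1 atm) at ωB97M-V/def2-TZVP//B3LYP-D3(BJ)/def2-SVP in the gas phase. With the low modes treated after Grimme, the step shows a barrier of 36.5 kcal/mol above the reactant at its lowest located minimum, in free energy (low modes after Grimme, 1 atm) at ωB97M-V/def2-TZVP//B3LYP-D3(BJ)/def2-SVP in the gas phase.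

B: What is the standard state here?

A: For a dissolved species, the standard state is the reference concentration, given in moles per litre, at which its free energy is quoted, in place of a reference pressure. The harmonic treatment on that footing comes to a barrier of 36.5 kcal/mol above the reactant at its lowest located minimum, in free energy (harmonic, 1 M) at ωB97M-V/def2-TZVP//B3LYP-D3(BJ)/def2-SVP in the gas phase. The low-mode treatment on that footing comes to a barrier of 36.5 kcal/mol above the reactant at its lowest located minimum, in free energy (low modes after Grimme, 1 M) at ωB97M-V/def2-TZVP//B3LYP-D3(BJ)/def2-SVP in the gas phase.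

B: Now keep the geometries and change the level. What does each one give?

A: Level after level on the same structures (the saddle point and the minima on both sides, from B3LYP-D3(BJ)/def2-SVP), the barrier in electronic energy above the reactant at its lowest located minimum in the gas phase reads 35.4 kcal/mol at B3LYP-D3(BJ)/def2-SVP, 33.1 kcal/mol at B3LYP-D3(BJ)/def2-TZVP, 36.7 kcal/mol at M06-2X/def2-TZVP, 41.7 kcal/mol at ωB97X-D/def2-TZVP and 39.3 kcal/mol at ωB97M-V/def2-TZVP.

B: And each one against the level of the geometry?

A: With B3LYP-D3(BJ)/def2-SVP as the reference, B3LYP-D3(BJ)/def2-TZVP//B3LYP-D3(BJ)/def2-SVP gives a barrier, counted from the reactant at its lowest located minimum, that is 2.3 kcal/mol lower, in electronic energy in the gas phase. With B3LYP-D3(BJ)/def2-SVP as the reference, M06-2X/def2-TZVP//B3LYP-D3(BJ)/def2-SVP gives a barrier, counted from the reactant at its lowest located minimum, that is 1.3 kcal/mol higher, in electronic energy in the gas phase. With B3LYP-D3(BJ)/def2-SVP as the reference, ωB97X-D/def2-TZVP//B3LYP-D3(BJ)/def2-SVP gives a barrier, counted from the reactant at its lowest located minimum, that is 6.3 kcal/mol higher, in electronic energy in the gas phase.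

B: Where does the step lead?

A: The step shows a reaction energy that comes to 5.4 kcal/mol between the minima at the two ends of the path, in electronic energy at B3LYP-D3(BJ)/def2-SVP in the gas phase. It also shows a reaction energy that comes to 4.5 kcal/mol between the minima at the two ends of the path, in electronic energy at ωB97M-V/def2-TZVP//B3LYP-D3(BJ)/def2-SVP in the gas phase.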